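I begin with what is drawn. The hydrogen member is `C[NH:9][N:4](C)[CH:6]=O`, the methyl member `C[C:6](=O)[N:4](C)[NH:9]C`. In both, N9 bears H9 and a methyl group. N4 bears a methyl group and the carbonyl carbon C6. The one position that varies is the group on C6: hydrogen in one member, methyl in the other. C6 is itself a reacting atom.

Now the bonds. C6-H9 forms. N9-H9 breaks. N4-C6 breaks. N4-N9 rises to a double bond. I write the step out once, for the hydrogen member: `C[NH:9][N:4](C)[CH:6]=O>>C/[N:9]=[N:4]/C.O=[CH2:6]`. The products are `C/[N:9]=[N:4]/C` and an aldehyde, `[CH2:6]=O` or `C[CH:6]=O`. The reacting atoms H9, N9, N4 and C6 form a ring of four atoms at the transition state.

What would one say from the structures alone? The forecaster reasoned that H9 arrives at C6 with electron density from nitrogen, so that C6 would act as an acceptor. It reasoned that a methyl group on C6 would donate to that carbon and should make it a poorer acceptor. The forecaster thought that the methyl group would also add to the stabilisation of the reactant amide, which would have to be given up. It expected the hydrogen member to have the lower barrier. The forecaster judged the methyl group to be a spectator, so it expected only a small gap.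

I need energies now, and I fix the convention: energies are given in electronic energy at B3LYP-D3/TZVP in the gas phase, unless something else is named, and a barrier is counted from the reactant as the data set optimised it on its own. The energies are the RGD1 data set's own, at B3LYP-D3/TZVP; the set assigned each saddle point to its reaction with a trained classifier and reports no path followed from any of them at a DFT level; bond orders and charges are ours, at B3LYP-D3(BJ)/def2-SVP on the data set's geometries. On which member lies below: the blind forecast that the hydrogen member would have the lower barrier holds: the barrier in electronic energy at B3LYP-D3/TZVP in the gas phase (above the reactant as the data set optimised it on its own) for the hydrogen member, 90.4 kcal/mol, is lower than that for the methyl member, 93.2 kcal/mol. I commit to the difference next: the barrier in electronic energy at B3LYP-D3/TZVP in the gas phase (above the reactant as the data set optimised it on its own) of the methyl member lies 2.8 kcal/mol above that of the hydrogen member. The blind forecast of 2.0 kcal/mol for the gap by which the hydrogen member would lie below the other, both barriers taken in electronic energy at B3LYP-D3/TZVP in the gas phase (above the reactant as the data set optimised it on its own), came out 0.8 kcal/mol too small, which counts as a hit.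

I turn to the two saddle points. One definition comes before anything else: by bond order is meant the Wiberg bond order in the IAO basis, by charge the IAO charge, at B3LYP-D3(BJ)/def2-SVP on the data set's geometries. The varied group sits on C6. I ask about C6 itself, and the calculation finds that the charge on C6 at the transition state of the hydrogen member, 0.17 e, is more negative than that at the transition state of the methyl member, 0.31 e. Its neighbour in the breaking bond is N4, where the charge on N4 at the transition state of the methyl member, -0.21 e, is more negative than that at the transition state of the hydrogen member, -0.18 e. What remains alike I note once: the two members are about the same in the mean share of their change in bond order that the three forming and breaking bonds have made, the charge on H9 and the charge on N9, all at the transition state.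

How far have the bonds at C6 come? For one member I have a statement: at the transition state of the hydrogen member, C6-H9 is further along than N4-C6. The other bond to H9 gets the same question, and N9-H9 is further along than N4-C6 at the transition state of the hydrogen member. How evenly do the bonds change? The optimised saddle points show a synchronicity of 0.86 at the transition state of the hydrogen member and a synchronicity of 0.91 at the transition state of the methyl member.

My remaining question is where the two steps stand in energy on the product side: the reaction energy in electronic energy at B3LYP-D3/TZVP in the gas phase (between the molecules of the two sides, each as the data set optimised it on its own) for the methyl member, 29.4 kcal/mol, is lower than that for the hydrogen member, 34.7 kcal/mol.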